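Start with the drawing, and with the groups that sit on and next to its reacting atoms: `O=c1o[cH:4][cH:2][cH:5][c:6]1C(F)(F)F.CN(C)C(=O)[C:8]#[CH:3]>>CN(C)C(=O)[C:8]1=[CH:3][C@H:4]2OC(=O)[C@:6]1(C(F)(F)F)[CH:5]=[CH:2]2`. The step drawn here, read from left to right, is a Diels-Alder reaction of a 2-pyrone with an alkyne.

What do you see at the reacting atoms of the pyrone, `O=c1o[cH:4][cH:2][cH:5][c:6]1C(F)(F)F`? C6 carries the trifluoromethyl group and has the ring carbonyl carbon as its neighbour. C4 carries a hydrogen and is bonded to the ring oxygen. Between these two atoms stand C5 and C2, each with one hydrogen. Count the ring and you get six atoms: the ring oxygen, the carbonyl carbon, C6, C5, C2 and C4.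

And the alkyne, `[CH:3]#[C:8]C(=O)N(C)C`? Its triple bond joins C8 and C3. C8 carries the dimethylamide group, attached through the amide carbonyl carbon, and the amide nitrogen bears two methyl groups. C3 carries a hydrogen and is the terminal carbon of the alkyne.

Which atoms become bonded? The product tells you: C6 is bonded to C8, and C4 is bonded to C3. The pyrone carbon with the trifluoromethyl group meets the alkyne carbon with the amide, and the pyrone carbon next to the ring oxygen meets the alkyne carbon with the hydrogen. Two bonds form in this step, C6-C8 and C4-C3.

What happens to the bonds already present? C8-C3 drops from a triple to a double bond. C6-C5 and C2-C4 each drop to a single bond, and C5-C2 rises to a double bond.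

What is new in the product? A six-membered carbocycle closes through C6, C8, C3, C4, C2 and C5, and the ring oxygen and the carbonyl carbon now form a two-atom bridge between C4 and C6. C6 now bears four carbon neighbours, one of them in the trifluoromethyl group, and C4 bears its hydrogen, the ring oxygen, C2 and C3.

In this class two molecules meet at the saddle point; level, geometries and harmonic frequencies: B3LYP-D3(BJ)/def2-SVP; ideal gases, 298.15 K, 1 atm each; barriers count from the separated molecules. From electronic to Gibbs free energy a barrier adds three changes: zero-point energy, thermal enthalpy, and entropy times minus the temperature. A correction of +14.5 kcal/mol leads from 13.6 kcal/mol in electronic energy to 28.1 kcal/mol in free energy. Two molecules become one unit at the saddle point, so free motion turns into vibration: the entropy term alone comes to +14.3 kcal/mol. Over 157 counted reactions of the class: a median of +13.5 kcal/mol, +12.4 kcal/mol to +14.8 kcal/mol for four in five; here it lies inside that range. What to try on a further reaction of the class: add 13.5 kcal/mol, allow a margin of 1.3 kcal/mol; at least four cases in five stayed inside that. Here: 27.1 kcal/mol by the sum, 28.1 kcal/mol by the calculation: 1.0 kcal/mol apart, inside the margin.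

How often such an estimate holds was counted on some computed cases of the class; for further cases it may hold less often.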